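Two bonds form and one breaks in the step on our board, `C[Si:5]Cl.CC(C)[SiH:6](C)C>>CC(C)[Si:6](C)(C)[Si@H:5](C)Cl`: Si5-Si6 forms, Si5-H6 forms and Si6-H6 breaks. The step drawn here, read from left to right, is an insertion of a silylene into the Si-H bond of a hydrosilane. The silylene in this step bears a chlorine atom on its silicon. Let us name the two molecules: partner A is `C[Si:5]Cl`, which bears Si5, and partner B is `CC(C)[SiH:6](C)C`, which bears H6 and Si6. Si5 also carries one methyl group, and Si6 carries two methyl groups and an isopropyl group. H6 leaves Si6 and ends on Si5, and Si5 ends bonded to Si6 as well.

So we write our questions on the board. How long are the three bonds at the transition state? Which partner hands over charge? What does it cost to bend each partner into shape? And how high is the barrier?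

We take the lengths at the saddle point, where the optimised structure has Si5-Si6 at 2.45 Å and Si5-H6 at 1.66 Å and Si6-H6 at 1.78 Å at the transition state. On the reactant side we start from an Si6-H6 distance of 1.55 Å at the reactant end of the path. On the product side we arrive at an Si5-Si6 distance of 2.35 Å at the product end of the path and an Si5-H6 distance of 1.50 Å. We need a yardstick for the bonds: bond orders are Wiberg bond orders in the IAO basis and charges are IAO charges, at B3LYP-D3(BJ)/def2-SVP. How far has each bond come at the saddle point? Si5-Si6 has made 57% of its change in bond order at the transition state, Si5-H6 has made 53% of its change in bond order, and Si6-H6 has made 51% of its change in bond order. On average the three forming and breaking bonds stand at 54% of their change in bond order, and the transition state is central. We trace the whole curve next: along the path the bonds change in one stage.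

Now the energies, and one convention for them: unless something else is named, an energy here is an electronic energy at ωB97M-V/def2-TZVP on geometries from B3LYP-D3(BJ)/def2-SVP in the gas phase and a barrier is counted from the complex of the two partners. Which partner hands over charge? The frontier orbitals come in here, and the gap from the HOMO of partner A to the LUMO of partner B at B3LYP-D3(BJ)/def2-SVP, 7.6 eV, is larger than the gap from the HOMO of partner B to the LUMO of partner A at B3LYP-D3(BJ)/def2-SVP, 4.8 eV. In the saddle-point structure, partner B has given up 0.18 e of charge at the transition state, and partner A has taken up 0.18 e of charge at the transition state. Next we bend each partner into its saddle-point shape on its own, and the electronic distortion energy of partner B at B3LYP-D3(BJ)/def2-SVP in the gas phase, 24.3 kcal/mol, is larger than that of partner A, 1.3 kcal/mol. Bringing the two bent partners into contact, we meet an electronic interaction energy of -25.5 kcal/mol between the two distorted partners at the transition state at B3LYP-D3(BJ)/def2-SVP in the gas phase. How high is the barrier, then? The climb comes out as a 9.3 kcal/mol barrier above the complex of the two partners, in electronic energy at ωB97M-V/def2-TZVP//B3LYP-D3(BJ)/def2-SVP in the gas phase. And where does the step end? It ends with a reaction energy of -35.0 kcal/mol between the minima at the two ends of the path, in electronic energy at ωB97M-V/def2-TZVP//B3LYP-D3(BJ)/def2-SVP in the gas phase.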